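I start with what the forecaster could see. It had the two structures, the list of bonds that change, the method and the question. It had no number from the calculation. I put myself in the same seat.

The reactant is `C=[C:2](/[N:4]=[CH:8]\C)[NH2:5]`. The product is `[CH2-][C:2]1=[N:4][C@@H:8](C)[NH2+:5]1`. I read off the change. N5 is the amino nitrogen on C2. C8 is the imine carbon, and it bears a methyl group. N5-C8 forms. That closes a ring of four atoms: C2, N4, C8, N5. No bond breaks. In the product drawing N5 carries a formal positive charge, and the methylene carbon outside the ring carries a formal negative charge.

Now the forecaster's reasoning. The forecaster reasoned that separating charge with nothing around to support it would be costly. It reasoned that a ring this small would add to the cost. The forecaster judged that the lone pair on the amino nitrogen would be tied up in the neighbouring double bonds. The forecaster thought the imine carbon should attract a nucleophile only weakly, since it carries no activating group. From all this the forecaster expected a very high barrier. It reasoned that so costly a step should have a late transition state, with the ring close to shut. The forecaster expected the new bond at that point to be somewhat longer than a finished single bond.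

I commit to that picture and turn to the calculation. Geometry comes up next. At the saddle point the optimised structure has N5-C8 measuring 1.86 Å at the transition state, and the path ends with N5-C8 measuring 1.57 Å at the product end of the path. On that distance, the blind forecast of 1.70 Å for N5-C8 at the transition state came out 0.16 Å too short.

How far has the bond come? A word on definitions: the bond orders are of Wiberg's kind, in the IAO basis and the charges are IAO charges, at B3LYP-D3(BJ)/def2-SVP. The calculation finds an N5-C8 bond order of 0.56 at the transition state. Around the ring I read a C2-N4 bond order of 1.29, a C2-N5 bond order of 0.90 and a C8-N4 bond order of 1.28. As a share, N5-C8 stands at 65% of its change in bond order. The blind forecast that the transition state would be late holds: the saddle point is late.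

The charges next. The attacking nitrogen goes from N5 with a charge of -0.49 e at the reactant end of the path to N5 with a charge of -0.39 e at the transition state. The carbon it attacks goes from C8 with a charge of 0.06 e at the reactant end of the path to C8 with a charge of 0.21 e at the transition state.

One more fact on the route: the path runs in one stage.

Now the energies, and their convention: barriers are counted from the minimum at the reactant end of the path; unless something else is named they are given in electronic energy, in the gas phase, at ωB97M-V/def2-TZVP//B3LYP-D3(BJ)/def2-SVP. The ring closure has a reaction energy in electronic energy between the minima at the two ends of the path at ωB97M-V/def2-TZVP//B3LYP-D3(BJ)/def2-SVP in the gas phase that comes to 45.8 kcal/mol. The climb to the saddle point is a barrier in electronic energy above the minimum at the reactant end of the path at ωB97M-V/def2-TZVP//B3LYP-D3(BJ)/def2-SVP in the gas phase that comes to 53.7 kcal/mol. Against that height, the blind forecast of 45.0 kcal/mol for the barrier in electronic energy above the minimum at the reactant end of the path at ωB97M-V/def2-TZVP//B3LYP-D3(BJ)/def2-SVP in the gas phase came out 8.7 kcal/mol too low.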